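At the reactant end of the path no bond has started to change, and two separate molecules are present, a six-membered ring and an open-chain alkyne: `O=c1o[cH:7][cH:4][cH:9][cH:8]1.COC(=O)[C:5]#[C:6]C(F)(F)F>>COC(=O)[C:5]1=[C:6](C(F)(F)F)[C@H:7]2OC(=O)[C@@H:8]1[CH:9]=[CH:4]2`. As drawn, from left to right, this step is a Diels-Alder reaction of a 2-pyrone with an alkyne.

Take the pyrone ring atom by atom. The ring oxygen is bonded to C7, C7 to C4, C4 to C9, C9 to C8, and C8 to the carbonyl carbon, which closes the ring back to the ring oxygen. Drawn with localised bonds, the ring has double bonds at C4-C7 and C8-C9 and a single bond at C9-C4. Each of the four carbons C7, C4, C9 and C8 carries one hydrogen. The two ends of that four-carbon stretch differ: C7 is bonded to the ring oxygen, and C8 is bonded to the carbonyl carbon.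

The alkyne offers two carbons, C5 and C6, joined by a triple bond, and neither of them carries a hydrogen. C5 bears the methyl ester group, attached through that group's carbonyl carbon. C6 bears the trifluoromethyl group.

Now the changes. Two bonds form. C8-C5 joins the alkyne carbon that bears the ester group to the ring carbon next to the carbonyl carbon. C7-C6 joins the alkyne carbon that bears the trifluoromethyl group to the ring carbon next to the ring oxygen. No bond breaks in this step. Inside the old ring, C4-C7 drops to a single bond, C8-C9 drops to a single bond, and C9-C4 rises to a double bond. C5-C6 goes from a triple bond to a double bond.

In the product, C5, C6, C7, C4, C9 and C8 make up a new six-membered carbon ring with two double bonds, C5-C6 and C9-C4. C7 and C8 are now bridgehead carbons, each still with its hydrogen. The ring oxygen and the carbonyl carbon stay in place as a further link of two atoms between C7 and C8. The ester group remains on C5 and the trifluoromethyl group on C6, with C5 now bonded to C8 and C6 to C7.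

A bond's progress is the share made of its change in Wiberg bond order from end to end of the path; the energies, electronic, in the gas phase, at B3LYP-D3(BJ)/def2-SVP, count from the complex of the two partners. 22.5 kcal/mol up to the saddle point, -33.3 kcal/mol from end to end of the path. The saddle point has C8-C5 at 2.36 Å (bond order 0.27) and C7-C6 at 2.12 Å (bond order 0.37). At the saddle point the two forming bonds have come 32% of their way on the mean; its class, 157 steps computed alike, has a median of 33%, with eight of ten from 31% to 35%: this step lies at the lower edge of that span, within a point of its end. Halved at the median of their reaction energies, -31.9 kcal/mol, these steps show a median of 32% at the saddle points of the more downhill half and of 34% in the other half: in this class the bonds have come less far at the saddle points of the more downhill steps; this step is of the more downhill half. Its class beside two others computed alike, in the order of their median reaction energies; each gives that median and the median of how far the bonds have come at the saddle points: a 1,3-dipolar cycloaddition of a nitrile oxide to a thiocarbonyl group, 64 steps: -35.4 kcal/mol, 23%; this step's class, 157 steps: -31.9 kcal/mol, 33%; a 1,3-dipolar cycloaddition of nitrous oxide to an alkene, 76 steps: +0.9 kcal/mol, 42%. Within 2 points of the median of this step's class: there lie eight of ten or more of its steps, and so much a next step of the class has to allow for; less far the more downhill that next step is. At the more reliable ωB97M-V/def2-TZVP the median reaction energy for the 1,3-dipolar cycloaddition of a nitrile oxide to a thiocarbonyl group would be about -45 kcal/mol in place of -35.4 kcal/mol. At ωB97M-V/def2-TZVP the median reaction energy for the 1,3-dipolar cycloaddition of nitrous oxide to an alkene would be about -5 kcal/mol in place of +0.9 kcal/mol, so over half of the steps counted for it are downhill, not uphill.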